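In `C[C@@H](O)CO[CH:8]=[O:3]` the reacting atoms all belong to the formate end of the molecule. C8 carries the hydrogen H8, is drawn with a double bond to O3, and is joined through the ester oxygen to a methylene group. Next to that methylene group stands the stereocentre with its hydroxyl and methyl groups, which appear unchanged on both sides of the reaction. The product is `C[C@@H](O)C[O+]=[C-:8][OH:3]`, in which the former H8 sits on O3, C8 bears a formal negative charge and the former ester oxygen a formal positive one.

The changes can be read from these two drawings. C8-H8 breaks. O3-H8 forms. C8-O3 drops to a single bond, and the bond between C8 and the former ester oxygen rises to a double bond. The hydrogen thus passes between two atoms that are themselves bonded to each other, and at the saddle point the reacting atoms C8, O3 and H8 form a ring of three atoms. The saddle point and the minima on both sides of it were optimised at B3LYP-D3(BJ)/def2-SVP in the gas phase; the remaining levels enter as single points on those geometries.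

What is open is a matter of energy. How high does the saddle point of this hydrogen shift lie above the formate? What does each of the other levels give for the same climb? What part does the dispersion term have in it?

A convention comes before any value: barriers are counted from the minimum at the reactant end of the path; unless something else is named they are given in electronic energy, in the gas phase, at B3LYP-D3(BJ)/def2-SVP.

For the climb from the formate to the three-atom ring, on the geometries optimised at B3LYP-D3(BJ)/def2-SVP, the saddle point's and those of the minima on both sides, the barrier in electronic energy above the minimum at the reactant end of the path in the gas phase comes to 81.6 kcal/mol at B3LYP-D3(BJ)/def2-SVP, 81.4 kcal/mol at B3LYP/def2-SVP and 80.6 kcal/mol at M06-2X/def2-TZVP.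

The reaction energies belong to the same set of structures. At the geometry's own level the step from formate to product has a reaction energy in electronic energy between the minima at the two ends of the path at B3LYP-D3(BJ)/def2-SVP in the gas phase that comes to 48.8 kcal/mol. With the dispersion term left out, the computed value is a reaction energy in electronic energy between the minima at the two ends of the path at B3LYP/def2-SVP//B3LYP-D3(BJ)/def2-SVP in the gas phase that comes to 48.7 kcal/mol. The third level yields a reaction energy in electronic energy between the minima at the two ends of the path at M06-2X/def2-TZVP//B3LYP-D3(BJ)/def2-SVP in the gas phase that comes to 45.2 kcal/mol.

There remains the question of the dispersion term: at B3LYP-D3(BJ)/def2-SVP, in electronic energy, the D3(BJ) dispersion term moves the barrier, counted from the minimum at the reactant end of the path, by 0.2 kcal/mol, which counts as about the same.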